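Question: for the step `[H]/N=[CH:7]/[NH:8][C:9](C)=[C:6](C)C>>[H]/N=[CH:7]/[C:6](C)(C)/[C:9](C)=[N:8]\[H]`, how high is the barrier, how long are the two changing bonds at the transition state, and where along the path does the saddle point lie?

The forecaster pictured a shift that would happen in a single event, with both partial bonds present at once and no intermediate expected. It reasoned that the two methyl groups on C6 would hamper the approach of C7, so that the new bond should be rather long at the saddle point. The forecaster argued that the other bond should be appreciably stretched there, since the nitrogen could take up the developing charge separation. It thought that the two carbon ends would suit each other in polarity, and that this should keep the barrier below that of an all-carbon shift. The forecaster assumed that the step would release energy, and it concluded that the transition state should therefore be central, with the bond changes about midway.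

Now the structures themselves. In the reactant `[H]/N=[CH:7]/[NH:8][C:9](C)=[C:6](C)C` the carbon C7 carries one hydrogen, is doubly bonded to the outer nitrogen and is singly bonded to N8. N8 carries one hydrogen and is bonded to C9, which bears one methyl group and is doubly bonded to C6, the carbon with two methyl groups. In the product `[H]/N=[CH:7]/[C:6](C)(C)/[C:9](C)=[N:8]\[H]` the carbon C7 sits on C6. The bond C6-C7 forms and the bond N8-C7 breaks. The bond N8-C9 rises to a double bond and the bond C9-C6 drops to a single bond. The outer imine group on C7 is drawn the same on both sides. The reacting atoms C6, C7, N8 and C9 form a ring of four atoms at the transition state.

On the way the path runs, the calculation finds that the path has a single stage. The geometry at its top shows C6-C7 at 2.16 Å and N8-C7 at 1.95 Å at the transition state. For reference, the calculation gives N8-C7 at 1.37 Å at the reactant end of the path, and it gives C6-C7 at 1.52 Å at the product end of the path.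

The next question is how far each bond has changed at the saddle point. A word on the quantities used: charges are IAO charges and bond orders are Wiberg bond orders in the IAO basis, at B3LYP-D3(BJ)/def2-SVP. The calculation gives C6-C7 with a bond order of 0.25 at the transition state and N8-C7 with a bond order of 0.37. The two bonds inside the migrating frame appear as N8-C9 with a bond order of 1.15 and C9-C6 with a bond order of 1.21. Expressed as progress, C6-C7 stands at 24% of its change in bond order, and N8-C7 stands at 69% of its change in bond order. As for the sequence, along the path C6-C7 lags behind N8-C7. For the pair as a whole, on average the two forming and breaking bonds stand at 47% of their change in bond order at the transition state.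

The charges say where the electrons go as C7 moves across. On the nitrogen the calculation gives a charge of -0.29 e on N8 at the reactant end of the path and then a charge of -0.49 e on N8 at the transition state. On the migrating carbon it gives a charge of 0.12 e on C7 at the reactant end of the path and a charge of 0.14 e on C7 at the transition state.

What remains is the energy. The convention comes once: unless something else is named, an energy here is an electronic energy at ωB97M-V/def2-TZVP on geometries from B3LYP-D3(BJ)/def2-SVP in the gas phase, and a barrier is counted from the minimum at the reactant end of the path. The calculation gives a barrier of 77.7 kcal/mol in electronic energy above the minimum at the reactant end of the path at ωB97M-V/def2-TZVP//B3LYP-D3(BJ)/def2-SVP in the gas phase. Between the two ends it gives a reaction energy of 0.2 kcal/mol in electronic energy between the minima at the two ends of the path at ωB97M-V/def2-TZVP//B3LYP-D3(BJ)/def2-SVP in the gas phase.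

The verdicts follow, item by item. On the new carbon-carbon bond: the blind forecast of 2.20 Å for C6-C7 at the transition state came out 0.04 Å too long, which counts as a hit. On the carbon-nitrogen bond that is given up: the forecast of 1.95 Å for N8-C7 came out exactly right, which counts as a hit. On the place of the saddle point: the blind forecast that the transition state would be central holds: the saddle point is central. On the barrier: the blind forecast of 31.0 kcal/mol for the barrier in electronic energy above the minimum at the reactant end of the path at ωB97M-V/def2-TZVP//B3LYP-D3(BJ)/def2-SVP in the gas phase came out 46.7 kcal/mol too low.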